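Two bonds have to be made in `CC[N+:1](=[CH2:8])[O-:6].O=[N+]([O-])/[CH:3]=[CH:2]/C(F)(F)F>>CC[N:1]1[CH2:8][C@@H:3]([N+](=O)[O-])[C@H:2](C(F)(F)F)[O:6]1`, C8-C3 and O6-C2, and none is drawn as broken outright. C8-N1 drops to a single bond. C3-C2 drops to a single bond as well. As drawn, from left to right, this step is a 1,3-dipolar cycloaddition of a nitrone to an alkene.

In the nitrone `CC[N+:1](=[CH2:8])[O-:6]`, C8 is a methylene end doubly bonded to N1, which also carries the ethyl group and O6. N1 bears the formal positive charge and O6 the formal negative one. In the alkene `O=[N+]([O-])/[CH:3]=[CH:2]/C(F)(F)F`, C3 carries the nitro group, C2 carries the trifluoromethyl group, and a double bond joins the two. The new bonds thus link the methylene end to the carbon with the nitro group, and the oxygen of the nitrone to the carbon with the trifluoromethyl group. The product `CC[N:1]1[CH2:8][C@@H:3]([N+](=O)[O-])[C@H:2](C(F)(F)F)[O:6]1` holds a five-membered ring with nitrogen and oxygen as neighbours. Around that ring run N1, C8, C3, C2 and O6, and the ethyl group stays on N1. C3 still carries the nitro group and C2 the trifluoromethyl group. N1 and O6 carry no formal charge there. The step takes the exo path, with the nitro group as the reference group, and at the transition state the reacting atoms form a ring of five atoms.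

In what follows, here the level is B3LYP-D3(BJ)/def2-SVP in the gas phase, energies are told in electronic energy and a barrier is measured from the complex of the two partners, save where something else is named. Throughout, the charges are IAO charges and the bond orders are of Wiberg's kind, in the IAO basis. The path runs in one stage. The two pairs to look at are C8 with C3 and O6 with C2: 3% into the stretch of the path in which the bonds change, the electronic energy at B3LYP-D3(BJ)/def2-SVP in the gas phase stands at 1.6 kcal/mol above the complex of the two partners; C8-C3 is 2.80 Å long (bond order 0.07), O6-C2 is 2.30 Å long (0.14).

Where does the transition state lie on this path? The transition state lies at 51% of the stretch of the path in which the bonds change. How far have the two forming bonds come there? Early or late is judged here by the bond orders: on average the two forming bonds have come 38% of their way at the transition state (early under 40%, late over 60%), which makes it early; the place on the way, in per cent of the stretch, is a second measure. C8-C3 and O6-C2 are again the bonds to look at: 51% into the stretch of the path in which the bonds change, the electronic energy at B3LYP-D3(BJ)/def2-SVP in the gas phase stands at 7.0 kcal/mol above the complex of the two partners; C8-C3 is 2.25 Å long (bond order 0.34), O6-C2 is 1.92 Å long (0.45).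

How high is the barrier? The climb comes out as a barrier that comes to 7.0 kcal/mol above the complex of the two partners, in electronic energy at B3LYP-D3(BJ)/def2-SVP in the gas phase. Beside it stands a barrier that comes to 9.0 kcal/mol above the complex of the two partners, in electronic energy at ωB97M-V/def2-TZVP//B3LYP-D3(BJ)/def2-SVP in the gas phase.

From the point at 51% of the stretch of the path in which the bonds change, the energy has 31.4 kcal/mol yet to fall to the minimum at the product end of the path. The calculation gives a reaction energy of -24.4 kcal/mol between the minima at the two ends of the path, in electronic energy at B3LYP-D3(BJ)/def2-SVP in the gas phase.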